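Start with what is drawn. One peroxyacid, `O=C(OO)c1cc(F)cc(F)c1`, meets two alkenes: `C/[CH:3]=[CH:1]/Cl` in the chloro member and `C/[CH:3]=[CH:1]/C` in the methyl member. Each alkene carries a methyl group on C3. The position that varies is C1, and the group there stands directly on a reacting atom. The whole reaction of the chloro member is `C/[CH:3]=[CH:1]/Cl.Fc1cc(F)cc([C:9](=[O:10])[O:2][OH:5])c1>>C[C@@H:3]1[C@@H:1](Cl)[O:5]1.Fc1cc(F)cc([C:9]([OH:10])=[O:2])c1`, and the methyl member differs from it in that one group.

Which bonds must change? O5, the outer oxygen of the peroxy group, carries H5 and is bonded to O2. C3-O5 forms and C1-O5 forms. The product `C[C@H:3]1[O:5][C@@H:1]1Cl` has a three-membered ring of two carbons and one oxygen. O5-O2 breaks, O5-H5 breaks and H5-O10 forms, and the peroxyacid leaves as the acid `O=C(O)c1cc(F)cc(F)c1`.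

How should the group on C1 matter? The forecaster reasoned that the alkene would act as the nucleophile toward the weak oxygen-oxygen bond. The forecaster expected a methyl group on C1 to make the double bond more nucleophilic. A chloro group in the same place should withdraw density from the double bond, and its lone pairs should not make up for that. The forecaster concluded that the methyl member would have the lower barrier. It also guessed a size for the gap between the two.

What follows is electronic energy at ωB97M-V/def2-TZVP on geometries from B3LYP-D3(BJ)/def2-SVP in the gas phase wherever nothing else is named, with each barrier counted from the separated molecules. On the direction of the effect, the blind forecast that the methyl member would have the lower barrier holds: the barrier in electronic energy above the separated molecules at ωB97M-V/def2-TZVP//B3LYP-D3(BJ)/def2-SVP in the gas phase for the methyl member, 18.5 kcal/mol, is lower than that for the chloro member, 23.6 kcal/mol. The blind forecast of 4.0 kcal/mol for the gap by which the methyl member would lie below the other, both barriers taken in electronic energy above the separated molecules at ωB97M-V/def2-TZVP//B3LYP-D3(BJ)/def2-SVP in the gas phase, came out 1.1 kcal/mol too small, which counts as a hit. Stated as one difference, the barrier in electronic energy above the separated molecules at ωB97M-V/def2-TZVP//B3LYP-D3(BJ)/def2-SVP in the gas phase of the chloro member lies 5.1 kcal/mol above that of the methyl member.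

What do the two transition states look like? Bond orders are Wiberg bond orders in the IAO basis, at B3LYP-D3(BJ)/def2-SVP. The transition state is early in both members.

The group that varies stands on C1. The bond to ask about next is C1-O5. C1-O5 at the transition state of the methyl member, 2.13 Å, is shorter than that bond at the transition state of the chloro member, 2.19 Å. The other forming bond is C3-O5, on the side of the fixed methyl group. C3-O5 at the transition state of the chloro member, 1.96 Å, is shorter than that bond at the transition state of the methyl member, 2.12 Å.

How do these two bonds stand within each member? C3-O5 at the transition state of the methyl member, 2.12 Å, and C1-O5, 2.13 Å, are about the same, and C3-O5 and C1-O5 are about equally far along at the transition state of the methyl member. C1-O5 at the transition state of the chloro member, 2.19 Å, is longer than C3-O5, 1.96 Å.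

Next comes the bond that breaks at the peroxy oxygen. The calculation has an O5-O2 distance of 1.81 Å at the transition state of the methyl member beside an O5-O2 distance of 1.84 Å at the transition state of the chloro member. O5-O2 is further along than H5-O10 at the transition state of the methyl member. At the transition state of the chloro member, C1-O5 is less advanced than O5-O2.

That leaves the transfer of H5 from O5 to O10. H5-O10 at the transition state of the methyl member, 1.66 Å, is longer than O5-H5, 1.00 Å, and O5-H5 at the transition state of the chloro member, 1.01 Å, is shorter than H5-O10, 1.63 Å. Across the pair, the two members are about the same in the H5-O10 distance, the O5-H5 distance, the mean share of their change in bond order that the several forming and breaking bonds have made and the synchronicity, all at the transition state.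

Where does the step end? The methyl member arrives at `C[C@H]1O[C@@H]1C` and the same acid as the chloro member. The reaction energy in electronic energy between the separate, relaxed molecules of the two sides at ωB97M-V/def2-TZVP//B3LYP-D3(BJ)/def2-SVP in the gas phase for the methyl member, -53.5 kcal/mol, and that for the chloro member, -53.0 kcal/mol, are about the same.

A second reading of the two barriers comes from the method behind the geometries. The barrier in electronic energy above the separated molecules at B3LYP-D3(BJ)/def2-SVP in the gas phase for the chloro member, 12.0 kcal/mol, is higher than that for the methyl member, 8.2 kcal/mol.

Does the C1-O5 distance at the transition state go along with the barrier here?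

In this pair the lower barrier in electronic energy above the separated molecules at ωB97M-V/def2-TZVP//B3LYP-D3(BJ)/def2-SVP in the gas phase goes with the shorter C1-O5 distance at the transition state.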